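Bonds to account for in `C[S@:9](=O)[O:7][CH2:8][C:1]([N+](=O)[O-])=[CH2:3]>>C[S@@:9](=O)([CH2:3][C:1]([N+](=O)[O-])=[CH2:8])=[O:7]`: C3-S9 forms and C8-O7 breaks. Reading the left side atom by atom, S9 carries a methyl group, a doubly bonded oxygen and O7. O7 is tied to C8, C8 to C1, and C1 holds the nitro group and the double bond to C3. On the right, S9 carries the same methyl group and the same doubly bonded oxygen, plus O7 and C3. The three-carbon chain is therefore attached through C8 on the left and through C3 on the right, and the nitro group stays on C1 throughout. Three further bonds change as drawn. C3-C1 drops to a single bond. C1-C8 rises to a double bond. O7-S9 rises to a double bond.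

The step drawn here, read from left to right, is a [2,3] rearrangement of an allyl sulfinate to an allyl sulfone.

At the saddle point C3, C1, C8, O7 and S9 form a ring of five atoms. The saddle point and the minima on both sides were optimised at B3LYP-D3(BJ)/def2-SVP, and each other level below is a single point on those geometries.

Open questions for later me: how high is the barrier, what does the reaction energy come to, and what shift does each other level bring for these same structures?

Barriers are counted from the reactant at its lowest located minimum; unless something else is named they are given in electronic energy, in the gas phase, at B3LYP-D3(BJ)/def2-SVP.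

Start with the geometry's own level. The step faces a 32.1 kcal/mol barrier in electronic energy above the reactant at its lowest located minimum at B3LYP-D3(BJ)/def2-SVP in the gas phase. Between the two sides stands a 2.4 kcal/mol reaction energy in electronic energy between the separate, relaxed molecules of the two sides at B3LYP-D3(BJ)/def2-SVP in the gas phase.

Next, a change of basis set alone. What is the barrier there? The calculation gives a 29.4 kcal/mol barrier in electronic energy above the reactant at its lowest located minimum at B3LYP-D3(BJ)/6-31G(d)//B3LYP-D3(BJ)/def2-SVP in the gas phase. For the two sides this comes with a -2.0 kcal/mol reaction energy in electronic energy between the separate, relaxed molecules of the two sides at B3LYP-D3(BJ)/6-31G(d)//B3LYP-D3(BJ)/def2-SVP in the gas phase. In electronic energy in the gas phase, the change from B3LYP-D3(BJ)/def2-SVP to B3LYP-D3(BJ)/6-31G(d)//B3LYP-D3(BJ)/def2-SVP lowers the barrier, counted from the reactant at its lowest located minimum, by 2.7 kcal/mol.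

Now another functional and another basis set in one move. Saddle point and minima stay as optimised, and only the energies are new. The step now has a 24.0 kcal/mol barrier in electronic energy above the reactant at its lowest located minimum at PBE0-D3(BJ)/def2-TZVP//B3LYP-D3(BJ)/def2-SVP in the gas phase. The balance of the two sides is a -15.2 kcal/mol reaction energy in electronic energy between the separate, relaxed molecules of the two sides at PBE0-D3(BJ)/def2-TZVP//B3LYP-D3(BJ)/def2-SVP in the gas phase. In electronic energy in the gas phase, the change from B3LYP-D3(BJ)/def2-SVP to PBE0-D3(BJ)/def2-TZVP//B3LYP-D3(BJ)/def2-SVP lowers the barrier, counted from the reactant at its lowest located minimum, by 8.1 kcal/mol.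

Last, another functional on the starting basis set. What do the same two questions give here? The saddle point comes out with a 35.2 kcal/mol barrier in electronic energy above the reactant at its lowest located minimum at ωB97X-D/def2-SVP//B3LYP-D3(BJ)/def2-SVP in the gas phase. The two sides are separated by a 0.2 kcal/mol reaction energy in electronic energy between the separate, relaxed molecules of the two sides at ωB97X-D/def2-SVP//B3LYP-D3(BJ)/def2-SVP in the gas phase. In electronic energy in the gas phase, the change from B3LYP-D3(BJ)/def2-SVP to ωB97X-D/def2-SVP//B3LYP-D3(BJ)/def2-SVP raises the barrier, counted from the reactant at its lowest located minimum, by 3.1 kcal/mol.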